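`C[N-:5][N+:9]#[C:7]C(F)(F)F.CC[C:6]#[CH:3]`

Start with the ring of five reacting atoms at the saddle point, C7, C6, C3, N5 and N9, and find those atoms in the drawing: `C[N-:5][N+:9]#[C:7]C(F)(F)F.CC[C:6]#[CH:3]>>CC[c:6]1[c:7](C(F)(F)F)[n:9][n:5](C)[cH:3]1`. The step drawn here, read from left to right, is a 1,3-dipolar cycloaddition of a nitrile imine to an alkyne.

What are you looking at on the left? One molecule is `C[N-:5][N+:9]#[C:7]C(F)(F)F`. Read it along its chain. A methyl group stands on N5, which carries the formal negative charge. N5 is bonded to N9, which carries the formal positive charge. N9 is joined to C7 by a triple bond, and C7 bears the trifluoromethyl group.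

The other molecule is `CC[C:6]#[CH:3]`. Its triple bond joins C6 and C3. C3 is the terminal carbon and bears one hydrogen, while C6 bears the ethyl group.

Which atom bonds to which? Two bonds form: C7-C6 and N5-C3. The alkyne carbon that bears the ethyl group joins the carbon that bears the trifluoromethyl group, and the terminal alkyne carbon joins the nitrogen that bears the methyl group.

And the bonds already there? C7-N9 and C6-C3 are each drawn triple on the left, and neither is triple on the right. N9-N5 is drawn as a single bond on the left and stands as a ring bond on the right.

What is new in the product, `CC[c:6]1[c:7](C(F)(F)F)[n:9][n:5](C)[cH:3]1`? It is a pyrazole, a five-membered ring closed by C7-C6 and N5-C3, and it carries no formal charges. N5 bears the methyl group, C3 the hydrogen, C6 the ethyl group and C7 the trifluoromethyl group, while N9 bears no substituent.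

Counted from the separated molecules; in this class two molecules meet at the saddle point; all at B3LYP-D3(BJ)/def2-SVP in the gas phase, the geometries and harmonic frequencies too. Vibrations keep half a quantum each even at absolute zero: the zero-point energy; its change on the way to the saddle point goes into the barrier. The barrier goes from 4.1 kcal/mol in electronic energy to 4.8 kcal/mol with zero-point energy: by +0.7 kcal/mol. In the 108 reactions counted for this class the median correction is +0.8 kcal/mol, four in five from +0.5 kcal/mol to +1.1 kcal/mol. What to try on a further reaction of the class: add 0.8 kcal/mol, allow a margin of 0.3 kcal/mol; at least four cases in five stayed inside that. Here: 4.1 kcal/mol plus 0.8 kcal/mol makes 4.9 kcal/mol, against 4.8 kcal/mol computed: 0.1 kcal/mol apart, inside the margin.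

How often such an estimate holds was counted on some computed cases of the class; for further cases it may hold less often.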